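`C/[N:7]=[CH:9]/[CH:3]=[C:2](/c1ccc(F)cc1)[O:5][C:1](C)=O`

N7-C1 has to form and O5-C1 has to break. The step as drawn is `C/[N:7]=[CH:9]/[CH:3]=[C:2](/c1ccc(F)cc1)[O:5][C:1](C)=O>>C[N:7](/[CH:9]=[CH:3]\[C:2](c1ccc(F)cc1)=[O:5])[C:1](C)=O`. As drawn, from left to right, this step is a 1,5-shift of an acyl group from oxygen to nitrogen.

What is the molecule on the left? It is an open chain that runs through five atoms, O5, C2, C3, C9 and N7, with an acetyl group on O5. N7 carries a methyl group and has a double bond to C9, which makes this end an imine. C9 and C3 each carry one hydrogen and are joined by a single bond. C3 has a double bond to C2, and C2 carries a para-fluorophenyl ring as well as O5. The acetyl carbon C1 is bonded to O5, which makes this end an enol ester. O5 and C9 stand cis across the C3-C2 double bond.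

What is the molecule on the right? It is an isomer of the first, neutral as drawn like the first, with a ketone at one end of the chain and an amide at the other. C2 is now the ketone carbon, with O5 as its oxygen and the para-fluorophenyl ring on it. N7 is the amide nitrogen, with three single bonds: to its methyl group, to C9 and to C1. N7 and C2 stand cis across the C9-C3 double bond.

Which bonds are new, and which are gone? N7-C1 forms and O5-C1 breaks: C1 passes from O5 to N7, taking its methyl group and its carbonyl oxygen along.

What happens along the chain between O5 and N7? C2-O5 rises to a double bond, and C3-C2 drops to a single bond. C9-C3 rises to a double bond, and N7-C9 drops to a single bond.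

One set of geometries, optimised at B3LYP-D3(BJ)/def2-SVP, serves both levels; the energies are electronic, in the gas phase; each reaction energy is taken between the reactant and the product, each at its lowest located minimum. This step's reaction energy is -13.0 kcal/mol at B3LYP-D3(BJ)/def2-SVP and -10.7 kcal/mol at B3LYP-D3(BJ)/def2-TZVP; that is a shift of +2.3 kcal/mol. Within the class, over 156 counted steps, the same change of level shifts the reaction energy by +1.5 kcal/mol in the median, by +0.6 kcal/mol to +2.4 kcal/mol in eight of ten; among those counted, this step lies inside that span. For a further step in this class, the class's rule gives its reaction energy at B3LYP-D3(BJ)/def2-TZVP as the one at B3LYP-D3(BJ)/def2-SVP plus 1.5 kcal/mol, give or take 0.9 kcal/mol, that span's farthest reach from its median; the margin tells how well the one level can stand in for the other in this class, not how accurate either is. For this step the rule yields -13.0 kcal/mol plus 1.5 kcal/mol, that is -11.5 kcal/mol; at B3LYP-D3(BJ)/def2-TZVP the calculation gives -10.7 kcal/mol, 0.8 kcal/mol away, inside the margin.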